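A: The forecaster had this step in front of it: `COC(=O)c1ccc([C@@H:9]([CH:4]=[CH2:5])[O:2][C:6]#[N:1])cc1>>COC(=O)c1ccc(/[CH:9]=[CH:4]\[CH2:5][N:1]=[C:6]=[O:2])cc1`. It could see the drawn structures, the bonds that change, the level and the medium. It could see no number from the calculation.

B: Walk me through the atoms. What is joined to what on the left?

A: C9 carries an aryl ring with a methyl ester group opposite C9, a carbon chain with the double bond between C4 and C5, and O2. From O2 the chain runs through C6 to N1, and C6 and N1 share a triple bond.

B: And on the right?

A: N1 sits on C5, C6 binds N1 and O2 by double bonds, and the carbon-carbon double bond lies between C9 and C4. So O2-C9 breaks and N1-C5 forms, while C4-C5 drops to a single bond and C9-C4 rises to a double bond.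

A: As drawn, from left to right, this step is a [3,3]-sigmatropic rearrangement of an allylic cyanate or thiocyanate to an isocyanate or isothiocyanate.

B: What did the forecaster make of C9?

A: The forecaster reasoned that the aryl ring would stabilise positive character on C9 as the carbon-oxygen bond stretched. It judged that the ester group would trim this help somewhat. The forecaster concluded that breaking the benzylic bond should still be comparatively easy.

B: And the drive of the whole step?

A: The forecaster argued that the isocyanate should lie well below the cyanate. It inferred that the transition state should come early. The forecaster pictured O2-C9 as only moderately stretched at that point and N1-C5 as still long.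

B: Did it go as far as values?

A: It guessed a length for each of those two bonds. The forecaster also reasoned that the drive and the benzylic weakening should ease the barrier, and it guessed a value for that barrier.

B: Then to the calculation. What does the saddle point look like?

A: The reacting atoms form a ring of six atoms there, and the saddle point has a single imaginary frequency of 218i cm-1.

B: How long is the breaking bond?

A: The optimised structures have O2-C9 at 1.49 Å at the reactant end of the path and O2-C9 at 2.04 Å at the transition state. The forecast of 1.95 Å for O2-C9 is 0.09 Å shorter than the calculated value and counts as a hit.

B: And the forming bond?

A: Here the calculation has N1-C5 at 1.43 Å at the product end of the path and N1-C5 at 2.57 Å at the transition state. The forecast of 2.25 Å for N1-C5 is 0.32 Å shorter than the calculated value.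

B: How far have the two bonds come in electronic terms?

A: The charges are IAO charges and the bond orders are of Wiberg's kind, in the IAO basis, at B3LYP-D3(BJ)/def2-SVP. The saddle point has a bond order of 0.13 for N1-C5 at the transition state and a bond order of 0.34 for O2-C9.

B: As a share of the whole change?

A: N1-C5 stands at 13% of its change in bond order, and O2-C9 stands at 59% of its change in bond order. On average the two forming and breaking bonds stand at 36% of their change in bond order. The blind forecast that the transition state would be early holds: the transition state is early.

B: Which of the two has moved on further, and does the path break into parts?

A: O2-C9 is further along than N1-C5 at the transition state, with a synchronicity of 0.37 at the transition state. Along the path N1-C5 lags behind O2-C9. Along the path the bonds change in one stage.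

B: How does the imaginary mode divide the motion?

A: N1-C5 makes up 46% of the stretching of the two forming and breaking bonds in the imaginary mode, and O2-C9 makes up 54% of the stretching of the two forming and breaking bonds in the imaginary mode.

B: What about the other bonds of the ring?

A: The cyanate end of the ring shows a bond order of 1.48 for C6-O2 at the transition state and a bond order of 2.43 for N1-C6. The carbon chain shows a bond order of 1.29 for C9-C4 and a bond order of 1.66 for C4-C5.

B: And the charges on the two atoms of the cyanate group that matter here, oxygen and nitrogen?

A: For the oxygen the calculation assigns -0.30 e on O2 at the reactant end of the path and -0.40 e on O2 at the transition state. For the nitrogen it assigns -0.32 e on N1 at the reactant end of the path and -0.40 e on N1 at the transition state.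

B: Now the energies. Where do the two ends of the path lie?

A: What follows is electronic energy at ωB97M-V/def2-TZVP on geometries from B3LYP-D3(BJ)/def2-SVP in the gas phase wherever nothing else is named, with each barrier counted from the minimum at the reactant end of the path. The step comes out with a reaction energy of -26.3 kcal/mol in electronic energy between the minima at the two ends of the path at ωB97M-V/def2-TZVP//B3LYP-D3(BJ)/def2-SVP in the gas phase.

B: And how high is the climb?

A: The barrier in electronic energy above the minimum at the reactant end of the path in the gas phase, always with the saddle point and the minima on both sides as optimised at B3LYP-D3(BJ)/def2-SVP, comes to 12.2 kcal/mol at B3LYP-D3(BJ)/def2-SVP, 11.0 kcal/mol at B3LYP-D3(BJ)/6-31G(d), 20.8 kcal/mol at M06-2X/6-31G(d), 14.0 kcal/mol at PBE0-D3(BJ)/def2-TZVP and 18.1 kcal/mol at ωB97M-V/def2-TZVP. The blind forecast of 17.0 kcal/mol for the barrier in electronic energy above the minimum at the reactant end of the path at ωB97M-V/def2-TZVP//B3LYP-D3(BJ)/def2-SVP in the gas phase lies 1.1 kcal/mol under the calculated value and counts as a hit.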